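Student: If I look at this ring and its product, what happens along the path from one to the other, and how high is the climb?

Let us begin with what stands on the reacting atoms. The reactant `C[C:7]1([CH3:4])[C:3](=[O:2])[NH:8][CH2:1]1` is a ring of four atoms: C7, C3, N8 and C1. C7 has no hydrogen of its own. It carries two methyl groups, and one of them is C4 with the hydrogen H4. Next to C7 in the ring stands the carbonyl carbon C3 with its oxygen O2, and C3 is joined to N8, which bears one hydrogen. The methylene C1 links N8 back to C7. In the product `C[C:7](=[C:3]([OH:2])[NH:8][CH2-:1])[CH2+:4]` there is no ring any more. The former H4 sits on O2, C4 is drawn as a methylene end with a positive charge, and C1 as a methylene end with a negative charge on N8. Three changes can be read off the drawings. O2-H4 forms. C4-H4 breaks. C7-C1 breaks, and with it the ring opens. The reacting atoms of the transition state form a ring of seven atoms.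

What would one guess from the drawings alone? A forecaster mistakenly held that the moving hydrogen and the ring bond do not lie on one closed cycle (both lie on the loop through H4, C4, C7, C1, N8, C3 and O2), and so reasoned that charge would have to be separated with no medium to steady it. It therefore expected a very costly step. The forecaster judged the product to lie well above the reactant, so it expected a late transition state. The forecaster thought that O2 would be remote from H4 until the ring had opened, so that C4-H4 should change before O2-H4. It also expected ring opening and hydrogen transfer to come one after the other, in two stages through a single transition state.

Now we walk along the path. Two conventions come before the numbers: unless something else is named, an energy here is an electronic energy at B3LYP-D3(BJ)/def2-SVP in the gas phase, and a barrier is counted from the minimum at the reactant end of the path, and the bond orders are of Wiberg's kind, in the IAO basis.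

At our opening stop, look at where H4 stands between C4 and O2, and at the ring bond beside it: 24% into the stretch of the path in which the bonds change, the electronic energy at B3LYP-D3(BJ)/def2-SVP in the gas phase stands at 75.3 kcal/mol above the minimum at the reactant end of the path; O2-H4 is 1.34 Å long (bond order 0.31), C4-H4 is 1.59 Å long (0.56), C7-C1 is 1.85 Å long (0.80).

Next, near the top of the profile, look again at H4 and at the ring bond: 48% into that stretch the energy stands at 88.0 kcal/mol; O2-H4 is 1.04 Å long (bond order 0.66), C4-H4 is 2.03 Å long (0.15), C7-C1 is 2.00 Å long (0.53).

Where is the top itself? The calculation finds that the transition state lies at 46% of the stretch of the path in which the bonds change. For the climb to it the calculation gives a barrier of 88.1 kcal/mol in electronic energy above the minimum at the reactant end of the path at B3LYP-D3(BJ)/def2-SVP in the gas phase. A single-point energy on the same geometries gives a barrier of 89.8 kcal/mol in electronic energy above the minimum at the reactant end of the path at ωB97M-V/def2-TZVP//B3LYP-D3(BJ)/def2-SVP in the gas phase. On the height: the blind forecast of 75.0 kcal/mol for the barrier in electronic energy above the minimum at the reactant end of the path at B3LYP-D3(BJ)/def2-SVP in the gas phase came out 13.1 kcal/mol too low.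

Do the changing bonds keep pace with each other? For the hydrogen, C4-H4 reaches half of its change at 27% of the stretch of the path in which the bonds change, and O2-H4 reaches half of its change at 29% of that stretch. For the ring bond, C7-C1 reaches half of its change at 51% of that stretch. As for the sequence, along the path C7-C1 lags behind C4-H4, and along the path C7-C1 lags behind O2-H4.

That leaves the other guesses. On the two bonds to H4: the blind forecast that C4-H4 would change before O2-H4 along the path does not hold: along the path C4-H4 and O2-H4 change together. On the number of stages: the forecast that the path would run in two stages does not hold: along the path the bonds change in one stage. On the place of the transition state: the forecast that the transition state would be late holds: judged by how far the bond changes have come, the transition state is late.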